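What has to be known first is what the drawing holds: `C[S:8]c1cc(F)cc(F)c1.C[C:7](=[O:1])[O:4][OH:9]>>C[S@:8](c1cc(F)cc(F)c1)=[O:9].C[C:7]([OH:1])=[O:4]`. The forecaster pictured the sulfur lone pair attacking O9, with O9-O4 stretching and H9 moving across to O1. It reasoned that the two fluorine atoms on the ring would make that lone pair a poorer nucleophile, so the barrier should be somewhat raised. It argued that a weak oxygen-oxygen bond would give way to a strong sulfur-oxygen bond, so the step should be strongly exothermic. The forecaster concluded that the transition state should lie on the reactant side and would be early. It expected O9-H9 to stay almost undisturbed, with H9 still sitting on O9. It expected H9-O1 to be a tight contact and not a half-transferred proton. The forecaster guessed a value for the barrier and for each of these two lengths.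

The step drawn here, read from left to right, is an oxidation of a sulfide or thiophene at sulfur by a peracid. Partner A is `C[S:8]c1cc(F)cc(F)c1`, which bears S8, and partner B is `C[C:7](=[O:1])[O:4][OH:9]`, which bears O1, O4, H9, C7 and O9. The drawing can be read before any calculation is consulted. S8 carries a methyl group and an aryl ring with two fluorine atoms. O9 is the outer oxygen of the peroxide, bound to O4 and H9, and C7 bears both O1 and O4. S8-O9 and H9-O1 form, while O9-H9 and O9-O4 break.

Does a saddle point exist for this change at all? The optimised structure carries a single imaginary frequency of 333i cm-1. Which bonds move in that mode? S8-O9 makes up 49% of the stretching of the four forming and breaking bonds in the imaginary mode, and O9-O4 makes up 46% of the stretching of the four forming and breaking bonds in the imaginary mode.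

Where, then, does H9 stand? The calculation has O9-H9 at 0.99 Å at the reactant end of the path and then O9-H9 at 1.01 Å at the transition state. The forecast of 1.01 Å for O9-H9 was exactly right, which counts as a hit.

How close has O1 come to that proton? The saddle point has H9-O1 at 1.62 Å, and the forecast of 1.65 Å for H9-O1 was 0.03 Å too long, which counts as a hit.

What of the heavy atoms? The oxygen-oxygen link shows O9-O4 at 1.43 Å at the reactant end of the path, then O9-O4 at 1.86 Å at the transition state. On the sulfur side the computed path shows S8-O9 at 2.11 Å, then S8-O9 at 1.52 Å at the product end of the path.

Geometry alone leaves the cost open, and a careful reader will want that next. What follows is electronic energy at ωB97M-V/def2-TZVP on geometries from B3LYP-D3(BJ)/def2-SVP in the gas phase wherever nothing else is named, with each barrier counted from the separated molecules. How is the climb shared between the two partners? The 2.7 kcal/mol of electronic energy to distort partner A, the 28.4 kcal/mol of electronic energy to distort partner B and the electronic interaction energy of -23.5 kcal/mol between them add up to the barrier of 7.6 kcal/mol in electronic energy above the separated molecules at B3LYP-D3(BJ)/def2-SVP in the gas phase. What does a continuum around the molecules do to it? Going from the gas phase to a conductor-like polarizable continuum model of acetonitrile at B3LYP-D3(BJ)/def2-SVP, in electronic energy, lowers the barrier, counted from the separated molecules, by 1.4 kcal/mol. How far apart do the two ends of the step lie? Between them stands a reaction energy in electronic energy between the separate, relaxed molecules of the two sides at ωB97M-V/def2-TZVP//B3LYP-D3(BJ)/def2-SVP in the gas phase that comes to -41.8 kcal/mol. How firm is the height of the barrier against the choice of method? With the saddle point and the minima on both sides kept as optimised at B3LYP-D3(BJ)/def2-SVP, the barrier in electronic energy above the separated molecules in the gas phase comes to 7.6 kcal/mol at B3LYP-D3(BJ)/def2-SVP, 10.7 kcal/mol at B3LYP/6-31G(d), 7.7 kcal/mol at B3LYP-D3(BJ)/def2-TZVP, 22.1 kcal/mol at M06-2X/def2-TZVP and 18.4 kcal/mol at ωB97M-V/def2-TZVP. The blind forecast of 14.0 kcal/mol for the barrier in electronic energy above the separated molecules at ωB97M-V/def2-TZVP//B3LYP-D3(BJ)/def2-SVP in the gas phase was 4.4 kcal/mol too low.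

One question remains open: where on the path does the saddle point lie? By bond order is meant the Wiberg bond order in the IAO basis, by charge the IAO charge, at B3LYP-D3(BJ)/def2-SVP. Around O9 the saddle point shows an S8-O9 bond order of 0.47 at the transition state and an O9-O4 bond order of 0.48. Around H9 stand an O9-H9 bond order of 0.70 and an H9-O1 bond order of 0.16. Has charge moved between the molecules by then? Partner A has given up 0.46 e of charge at the transition state, and partner B has taken up 0.46 e of charge at the transition state. How do the bond orders compare with their end values? S8-O9 stands at 42% of its change in bond order at the transition state, and O9-O4 stands at 51% of its change in bond order. For the proton, H9-O1 stands at 14% of its change in bond order, and O9-H9 stands at 12% of its change in bond order. What is the sequence along the path? Along the path the bonds change in one stage, and along the path O9-H9 lags behind O9-O4. On average the four forming and breaking bonds stand at 30% of their change in bond order at the transition state. The blind forecast that the transition state would be early holds: this is an early transition state.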